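`C[C:5]#[N+:1][CH-:2]/[C:8](C)=[N:9]/c1cc(F)cc(F)c1`

The bonds to be made and broken, C5-N9 among them, are read from the labelled reaction: `C[C:5]#[N+:1][CH-:2]/[C:8](C)=[N:9]/c1cc(F)cc(F)c1>>C[c:5]1[n:1][cH:2][c:8](C)[n:9]1-c1cc(F)cc(F)c1`. The step drawn here, read from left to right, is a ring closure of a C-imidoyl nitrile ylide to an imidazole.

The reactant holds a chain of five atoms, C5, N1, C2, C8 and N9, and the reaction takes place along this chain. C5 stands at one end. It carries a methyl group and is tied to N1 by a triple bond. N1 bears a positive formal charge. Its neighbour C2 bears a negative formal charge and one hydrogen. A single bond joins C2 to C8, which carries the second methyl group and a double bond to N9. N9 stands at the other end of the chain and carries a phenyl ring with a fluorine atom at each of its two meta positions.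

Both ends belong to one molecule, and reactant and product are isomers. No bond of the drawn reactant breaks. The one new bond, C5-N9, joins the two chain ends and closes a five-membered ring of N9, C5, N1, C2 and C8. The other changes are changes of bond order. With the ring of the product written in alternating double and single bonds, C5-N1 drops to a double bond, C2-C8 rises to a double bond and C8-N9 drops to a single bond. Both formal charges are gone from the product as drawn. C5 now stands between the two nitrogen atoms, and N9 now bears C5, C8 and the fluorinated phenyl ring. Each methyl group, each fluorine atom and the hydrogen on C2 stays on the atom that bears it in the reactant.

Counted from the reactant at its lowest located minimum; in this class one molecule passes through the saddle point; all at B3LYP-D3(BJ)/def2-SVP, geometries and harmonic frequencies too, as an ideal gas at 298.15 K and 1 atm. A Gibbs free energy of activation adds to the electronic barrier the changes in zero-point energy, thermal enthalpy and, times minus the temperature, entropy. The barrier goes from 1.2 kcal/mol in electronic energy to 2.3 kcal/mol in free energy: by +1.1 kcal/mol. One molecule keeps its translation and nearly all its rotation: the entropy term alone comes to +1.8 kcal/mol. Over 43 counted reactions of the class: a median of +0.7 kcal/mol, +0.2 kcal/mol to +1.1 kcal/mol for four in five; here it lies at the upper end of that range. A margin of 0.5 kcal/mol around the electronic barrier plus 0.7 kcal/mol took in at least four in five of these reactions: keep it for a further reaction. This reaction's own sum, 1.9 kcal/mol, misses the computed 2.3 kcal/mol by 0.4 kcal/mol: inside the margin.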